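`CO[Si:7]OC.C[SiH:2](C)C`

The question: starting from the structures, how does this step run from its two reactants to its product, and how high is its barrier?

Si7 bears two methoxy groups and no other substituent. Si2 bears three methyl groups and the hydrogen H2. The two reactants combine to one product, as drawn here: `CO[Si:7]OC.C[SiH:2](C)C>>CO[SiH:7](OC)[Si:2](C)(C)C`. Two bonds form and one breaks: Si7-Si2 and Si7-H2 form, and Si2-H2 breaks.

As drawn, from left to right, this step is an insertion of a silylene into the Si-H bond of a hydrosilane. The silylene in this step bears two groups bonded through oxygen on its silicon.

The forecaster reasoned that the empty orbital of Si7 would accept electron density from the Si2-H2 bond. H2 would then move toward Si7 and bridge the two silicon atoms. Only after that should the lone pair on Si7 reach toward Si2 and close the silicon-silicon bond. The forecaster expected the oxygen lone pairs of the methoxy groups to donate into the empty orbital of Si7 and to be partly given up as H2 came in. That loss should raise the barrier. The forecaster argued that the three methyl groups on Si2 would make Si2-H2 a good partner for Si7. The forecaster concluded that Si7-H2 would change before Si2-H2. The transition state was expected to be central, with H2 bridging. The path should run in two stages: hydrogen bridging, then closure of the silicon-silicon bond.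

For the numbers, barriers are counted from the complex of the two partners; unless something else is named they are given in electronic energy, in the gas phase, at B3LYP-D3(BJ)/def2-SVP. Likewise, bond orders are Wiberg bond orders in the IAO basis and charges are IAO charges.

Begin with Si7, Si2 and H2: at 1% of the stretch of the path in which the bonds change the electronic energy at B3LYP-D3(BJ)/def2-SVP in the gas phase is 2.5 kcal/mol above the complex of the two partners, with Si7-Si2 at 3.49 Å (bond order 0.04), Si7-H2 at 2.38 Å (0.07), Si2-H2 at 1.50 Å (0.85).

Where does the transition state lie? The transition state lies at 75% of the stretch of the path in which the bonds change. The blind forecast that the transition state would be central does not hold: the three forming and breaking bonds have made 62% of their change in bond order at the transition state, on average: by that measure (under 40% early, over 60% late) it is late; where it lies on the way, in per cent of the stretch, is another measure.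

At what point of the stretch does each bond reach half of its change? Si7-Si2 reaches half of its change at 68% of the stretch of the path in which the bonds change. Si7-H2 reaches half of its change at 71% of that stretch. Si2-H2 reaches half of its change at 71% of that stretch. The blind forecast that Si7-H2 would change before Si2-H2 along the path stays open: the calculation does not settle it. As for the shape of the path, the forecast that the path would run in two stages does not hold: the path has a single stage.

How high is the barrier? The calculation gives a barrier in electronic energy above the complex of the two partners at ωB97M-V/def2-TZVP//B3LYP-D3(BJ)/def2-SVP in the gas phase that comes to 27.5 kcal/mol. The path's own profile has a barrier in electronic energy above the complex of the two partners at B3LYP-D3(BJ)/def2-SVP in the gas phase that comes to 29.8 kcal/mol. The blind forecast of 12.0 kcal/mol for the barrier in electronic energy above the complex of the two partners at B3LYP-D3(BJ)/def2-SVP in the gas phase was 17.8 kcal/mol too low.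

Si7-Si2, Si7-H2 and Si2-H2 once more: at 99% of the stretch of the path in which the bonds change the electronic energy at B3LYP-D3(BJ)/def2-SVP in the gas phase is 10.4 kcal/mol above the complex of the two partners, with Si7-Si2 at 2.33 Å (bond order 0.88), Si7-H2 at 1.56 Å (0.80), Si2-H2 at 2.40 Å (0.04).

At 99% of that stretch the path is not yet at its end: the energy there lies 31.7 kcal/mol above the minimum at the product end of the path. The step has a -21.3 kcal/mol reaction energy in electronic energy between the minima at the two ends of the path at B3LYP-D3(BJ)/def2-SVP in the gas phase.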